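Let us put the step on the board and read it from left to right: `c1([cH:3][c:4]([cH:10][c:6](c1Cc1c(c2c(c(F)c(c(c2)F)-c2cc(nc(C)c2)C)n(c1)C1CC1)=O)[O:7][CH2:5][CH:9]=[CH2:8])O)O>>C1CC1n1c2c(F)c(c(F)cc2c(c(c1)CC1[C:6]([C@H:10]([C:4](O)=[CH:3]C=1O)[CH2:8][CH:9]=[CH2:5])=[O:7])=O)-c1cc(nc(C)c1)C`.

The forecaster thought the main cost would be the ring giving up its benzene character. The change drawn is a Claisen shift of an allyl aryl ether.

We read the drawing before anything else. In the reactant, O7 sits on the ring carbon C6 and carries the allyl chain, which runs from C5 through C9 to C8, with the double bond between C9 and C8. C10 is a ring carbon bearing one hydrogen. Its ring neighbours are C6 and C4, and C4 carries a hydroxyl group. In the product, O7 is a carbonyl oxygen on C6, C10 bears a hydrogen and C8, and the double bond of the chain lies between C9 and C5. So C8-C10 forms and C5-O7 breaks. O7-C6, C9-C5 and C4-C3 each rise to a double bond. C8-C9, C6-C10 and C10-C4 each drop to a single bond.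

How high should this barrier be? The forecaster reasoned that the two hydroxyl groups and the ether oxygen would make the ring electron rich. It argued that such a ring should give up its benzene character more easily than plain benzene. It reasoned that C10 should be strongly nucleophilic because that carbon would stand ortho to both oxygen-bearing neighbours. The hydroxyl group on C4 was thought to help a polarized transition state. The forecaster concluded that the barrier should come out below that of a simple allyl aryl ether.

And the geometry at the top? The forecaster pictured a somewhat dissociative transition state. It expected C5-O7 to be stretched and C8-C10 to stay long, because bond breaking should run ahead of bond formation and the ring carbon should be a reluctant partner.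

Now we turn to the calculation. OrbMol v2 (a neural network potential) yielded both geometries and energies. The scale is gas-phase electronic energy, from the minimum on the reactant side.

The calculation shows a 34.3 kcal/mol barrier. The blind forecast of 34.5 kcal/mol for the barrier proved 0.2 kcal/mol too high. The path was traced from one initial conformer.

For the balance of the whole step we have a -2.5 kcal/mol reaction energy from the first minimum to the last.

Next we look at the bonds. The bond orders are Wiberg values, by GFN2-xTB. Around the ring, the saddle point shows C6-C10 with a bond order of 1.20 at the saddle point, C10-C4 with a bond order of 1.23 and C4-C3 with a bond order of 1.49. In the allyl chain we find C9-C5 with a bond order of 1.44 and C8-C9 with a bond order of 1.49.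

Take the bond that breaks. At the oxygen, the saddle point shows O7-C6 with a bond order of 1.37 beside C5-O7 with a bond order of 0.38. The reactant has C5-O7 measuring 1.43 Å at the start of the path, and the saddle point has C5-O7 measuring 2.00 Å at the saddle point. The guess of 2.20 Å for C5-O7 was 0.20 Å too long.

Now we take the bond that forms. The saddle point shows C8-C10 with a bond order of 0.34. The product has C8-C10 measuring 1.56 Å in the path's last minimum, and the saddle point has C8-C10 measuring 2.17 Å in the transition state. The forecast of 2.38 Å for C8-C10 came out 0.21 Å too long. The potential mimics ωB97M-V with def2-TZVPD. The energy of the saddle point was lowered by three tenths of a kcal/mol, a shift fitted to DFT on steps of this kind.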